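In the azomethine ylide `C/[N+:5]([CH2-:4])=[CH:2]/c1ccc([N+](=O)[O-])cc1`, N5 bears a methyl group and the formal positive charge, C4 is a methylene end with the formal negative charge, and C2 holds one hydrogen and the 4-nitrophenyl group. In propyne, `C[C:3]#[CH:6]`, C3 bears a methyl group and C6 a hydrogen. The reaction `C/[N+:5]([CH2-:4])=[CH:2]/c1ccc([N+](=O)[O-])cc1.C[C:3]#[CH:6]>>C[N:5]1[CH2:4][CH:6]=[C:3](C)[C@H:2]1c1ccc([N+](=O)[O-])cc1` forms C2-C3 and C4-C6. These two new bonds close a five-membered ring of N5, C2, C3, C6 and C4, in which the triple bond of propyne ends as the ring double bond and the C2-N5 double bond of the ylide ends as a single bond.

The four members share this numbering and differ in one place, the group on C2, which stands directly on a reacting atom. Besides the 4-nitrophenyl ylide there are the phenyl ylide `[CH2-:4]/[N+:5](C)=[CH:2]\c1ccccc1`, the isopropyl ylide `[CH2-:4]/[N+:5](C)=[CH:2]\C(C)C` and the 4-fluorophenyl ylide `[CH2-:4]/[N+:5](C)=[CH:2]\c1ccc(F)cc1`. Three members therefore attach a benzene ring to C2, and two of those rings carry a para substituent, a nitro group or a fluorine. The isopropyl member stands apart as drawn: its C2 is attached to a saturated carbon bearing two methyl groups.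

From these structures one would expect the reaction to be controlled by the filled orbital of the ylide meeting the empty orbital of propyne. The forecaster reasoned that delocalizing the ylide's charge into the group on C2 would stabilise the reactant and raise the barrier. The isopropyl group was thought to be unable to conjugate with the ylide, and it should leave the ylide reactive. The forecaster expected the isopropyl member to have the lowest barrier. Phenyl should conjugate with the ylide and would come next. A para fluorine was expected to be a weak net withdrawer, and it should put the 4-fluorophenyl member close to phenyl and slightly above it. The nitro group should carry the charge onto its oxygens, and the forecaster expected the highest barrier for the 4-nitrophenyl member.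

Energies now enter the account: the level is ωB97M-V/def2-TZVP//B3LYP-D3(BJ)/def2-SVP in the gas phase, the energies are given in electronic energy and a barrier is counted from the separated molecules, unless something else is named. Next come the four barriers. The blind forecast that the barriers would rise in the order the isopropyl member, the phenyl member, the 4-fluorophenyl member and the 4-nitrophenyl member stays open: the calculation does not settle it: in rising order of the barrier in electronic energy above the separated molecules at ωB97M-V/def2-TZVP//B3LYP-D3(BJ)/def2-SVP in the gas phase: the isopropyl member, 3.7 kcal/mol, and the phenyl member, 3.8 kcal/mol, and the 4-fluorophenyl member, 3.9 kcal/mol, and the 4-nitrophenyl member, 4.3 kcal/mol, about the same. Across the four ylides the calculation gives a range of 0.6 kcal/mol between the lowest and the highest value of the barrier in electronic energy above the separated molecules at ωB97M-V/def2-TZVP//B3LYP-D3(BJ)/def2-SVP in the gas phase in the series.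

What else changes from member to member? The first quantity to examine is the energy of the whole ring closure. In rising order of the reaction energy in electronic energy between the separate, relaxed molecules of the two sides at ωB97M-V/def2-TZVP//B3LYP-D3(BJ)/def2-SVP in the gas phase: the isopropyl member, -85.8 kcal/mol, and the 4-fluorophenyl member, -85.7 kcal/mol, and the phenyl member, -85.3 kcal/mol, about the same; the 4-nitrophenyl member, -83.1 kcal/mol.

The next quantity is a distance, that of C2-C3 in the optimised saddle points. In rising order of the length of C2-C3 at the transition state: the isopropyl member, 2.56 Å; the 4-fluorophenyl member, 2.61 Å, and the phenyl member, 2.61 Å, about the same; the 4-nitrophenyl member, 2.67 Å.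

Attention then turns to the bonds themselves, and by bond order is meant the Wiberg bond order in the IAO basis, at B3LYP-D3(BJ)/def2-SVP. The transition state is early in all four members. C2-C3 has made 16% of its change in bond order at the transition state of the 4-nitrophenyl member, and C4-C6 has made 28% of its change in bond order. For the two other aryl members, on average the two forming bonds stand at 22% of their change in bond order at the transition state of the phenyl member, and on average the two forming bonds stand at 22% of their change in bond order at the transition state of the 4-fluorophenyl member. The isopropyl ylide has its own values: C2-C3 has made 19% of its change in bond order at the transition state of the isopropyl member, and C4-C6 has made 22% of its change in bond order. At the transition state of the isopropyl member, C4-C6 and C2-C3 are about equally far along.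

One measure remains, how evenly the two new bonds change. In rising order of the synchronicity at the transition state: the 4-nitrophenyl member, 0.73; the phenyl member, 0.81, and the 4-fluorophenyl member, 0.82, about the same; the isopropyl member, 0.94.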